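`C[O:5][NH:2][CH2:9][OH:1]`

What does a methyl group in place of hydrogen on N2 do to a four-centre exchange in which N2 itself trades one oxygen for another? The pair under discussion is `C[O:5][NH:2][CH2:9][OH:1]>>C[O:5][CH2:9][NH:2][OH:1]` for the hydrogen member and `C[O:5][N:2](C)[CH2:9][OH:1]>>C[O:5][CH2:9][N:2](C)[OH:1]` for the methyl member. In both, the methoxy oxygen O5 and the hydroxyl oxygen O1 swap places across the N2-C9 bond: N2-O1 and C9-O5 form, N2-O5 and C9-O1 break, and the reacting atoms make a ring of four atoms at the transition state. The varied group sits directly on N2, an atom that takes part in one forming and one breaking bond; C9 is its neighbour. Two matters are open. How high is each barrier? And which features of the saddle point differ between the two members, those at N2 or those at C9?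

On conventions, what follows is electronic energy at B3LYP-D3/TZVP in the gas phase wherever nothing else is named, with each barrier counted from the reactant as the data set optimised it on its own. The energies are the RGD1 data set's own, at B3LYP-D3/TZVP; the set assigned each saddle point to its reaction with a trained classifier and reports no path followed from any of them at a DFT level; bond orders and charges are ours, at B3LYP-D3(BJ)/def2-SVP on the data set's geometries. For the barriers the calculation finds that from the hydrogen member to the methyl member the barrier in electronic energy at B3LYP-D3/TZVP in the gas phase (above the reactant as the data set optimised it on its own) goes down by 3.4 kcal/mol, from 75.4 kcal/mol to 72.0 kcal/mol.

Before any statement about bonds or charges, a definition: by bond order is meant the Wiberg bond order in the IAO basis, by charge the IAO charge, at B3LYP-D3(BJ)/def2-SVP on the data set's geometries. The substituent stands on N2. The bond to ask about next is the breaking N2-O5, for which N2-O5 at the transition state of the hydrogen member, 1.93 Å, is shorter than that bond at the transition state of the methyl member, 1.98 Å. Its forming counterpart at the same atom shows an N2-O1 distance of 1.96 Å at the transition state of the hydrogen member and an N2-O1 distance of 1.99 Å at the transition state of the methyl member. How does the charge on the substituted atom respond? Here the charge on N2 at the transition state of the methyl member, -0.06 e, is more positive than that at the transition state of the hydrogen member, -0.21 e. For the remaining geometric and electronic descriptors, the two members are about the same in the C9-O5 distance, the C9-O1 distance, the charge on O5, the charge on C9 and the charge on O1, all at the transition state.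

How evenly do the four bonds change within each saddle point? For the hydrogen member only one pairing is resolved: at the transition state of the hydrogen member, C9-O5 is less advanced than C9-O1. The methyl member allows several statements. Among its breaking bonds, N2-O5 and C9-O1 are about equally far along at the transition state of the methyl member; among its forming bonds, C9-O5 and N2-O1 are about equally far along at the transition state of the methyl member. Between the two kinds, at the transition state of the methyl member, C9-O1 is further along than C9-O5, and C9-O1 is further along than N2-O1 at the transition state of the methyl member. As to overall position, the transition state is central in both members.

There remains the energy balance between reactant and product, where the reaction energy in electronic energy at B3LYP-D3/TZVP in the gas phase (between the molecules of the two sides, each as the data set optimised it on its own) for the hydrogen member, 2.8 kcal/mol, is higher than that for the methyl member, 1.7 kcal/mol.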